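`FC(F)[CH2:6][OH:7].FC(F)[C:3](c1ccc(Br)cc1)=[O:9]`

The question is how high the barrier of this step stands, and what that height depends on. On C6 sit a difluoromethyl group, H6 and the hydroxyl oxygen O7, which bears H7; on C3 sit a difluoromethyl group, a bromophenyl ring and the carbonyl oxygen O9. The whole step as drawn is `FC(F)[CH2:6][OH:7].FC(F)[C:3](c1ccc(Br)cc1)=[O:9]>>FC(F)[CH:6]=[O:7].FC(F)[C@H:3](c1ccc(Br)cc1)[OH:9]`. The step drawn here, read from left to right, is an uncatalysed transfer of two hydrogens from an alcohol to a carbonyl group. Two bonds form, H6-C3 and H7-O9, and two break, H6-C6 and O7-H7. C6-O7 rises to a double bond, and C3-O9 drops to a single bond.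

The forecaster judged the transfer demanding because no metal or acid would polarize the carbonyl group. It reasoned that H6 would have to move as a hydride to a weakly electrophilic carbon and that H7 would have to move as a proton to a weakly basic oxygen. The forecaster expected the difluoromethyl groups on C6 and C3 to roughly offset each other. For the balance of the step, the forecaster reasoned that aldehydes would be less stabilized than ketones relative to their alcohols. It expected conjugation with the aryl ring to stabilize the consumed ketone further. The forecaster concluded that the step should be endothermic.

Now the calculation: what follows is electronic energy at ωB97M-V/def2-TZVP on geometries from B3LYP-D3(BJ)/def2-SVP in the gas phase, with each barrier counted from the separated molecules, wherever nothing else is named. The saddle point lies at a 33.7 kcal/mol barrier above the separated molecules, in electronic energy at ωB97M-V/def2-TZVP//B3LYP-D3(BJ)/def2-SVP in the gas phase. As for the height of that saddle point, the blind forecast of 42.0 kcal/mol for the barrier in electronic energy above the separated molecules at ωB97M-V/def2-TZVP//B3LYP-D3(BJ)/def2-SVP in the gas phase turned out 8.3 kcal/mol too high.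

The same saddle point carries other numbers in other kinds of energy. The first correction yields a 30.2 kcal/mol barrier above the separated molecules, in electronic energy with zero-point energy at ωB97M-V/def2-TZVP//B3LYP-D3(BJ)/def2-SVP in the gas phase. The enthalpy of activation is the difference in enthalpy between the saddle point and the separated molecules. That quantity comes out as a 29.6 kcal/mol barrier above the separated molecules, in enthalpy at ωB97M-V/def2-TZVP//B3LYP-D3(BJ)/def2-SVP in the gas phase. Free energy comes next, with a 43.1 kcal/mol barrier above the separated molecules, in free energy (harmonic, 1 atm) at ωB97M-V/def2-TZVP//B3LYP-D3(BJ)/def2-SVP in the gas phase. A separate treatment of the low modes yields a 44.3 kcal/mol barrier above the separated molecules, in free energy (low modes after Grimme, 1 atm) at ωB97M-V/def2-TZVP//B3LYP-D3(BJ)/def2-SVP in the gas phase. The change of standard state yields a 41.2 kcal/mol barrier above the separated molecules, in free energy (harmonic, 1 M) at ωB97M-V/def2-TZVP//B3LYP-D3(BJ)/def2-SVP in the gas phase. Both changes at once yield a 42.4 kcal/mol barrier above the separated molecules, in free energy (low modes after Grimme, 1 M) at ωB97M-V/def2-TZVP//B3LYP-D3(BJ)/def2-SVP in the gas phase.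

The geometries can stay while the level changes. Level after level on the same structures (the saddle point and the minima on both sides, from B3LYP-D3(BJ)/def2-SVP), the barrier in electronic energy above the separated molecules in the gas phase reads 23.2 kcal/mol at B3LYP-D3(BJ)/def2-SVP, 21.4 kcal/mol at PBE0-D3(BJ)/def2-SVP, 27.6 kcal/mol at PBE0-D3(BJ)/def2-TZVP, 27.0 kcal/mol at ωB97X-D/def2-SVP and 33.7 kcal/mol at ωB97M-V/def2-TZVP. For the first alternative, set against B3LYP-D3(BJ)/def2-SVP, PBE0-D3(BJ)/def2-SVP//B3LYP-D3(BJ)/def2-SVP lowers the barrier, counted from the separated molecules, by 1.8 kcal/mol; both barriers are in electronic energy in the gas phase. For the second, set against B3LYP-D3(BJ)/def2-SVP, PBE0-D3(BJ)/def2-TZVP//B3LYP-D3(BJ)/def2-SVP raises the barrier, counted from the separated molecules, by 4.4 kcal/mol; both barriers are in electronic energy in the gas phase. For the third, set against B3LYP-D3(BJ)/def2-SVP, ωB97X-D/def2-SVP//B3LYP-D3(BJ)/def2-SVP raises the barrier, counted from the separated molecules, by 3.8 kcal/mol; both barriers are in electronic energy in the gas phase.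

The step leads to the two products. The path ends with a reaction energy that comes to 10.0 kcal/mol between the minima at the two ends of the path, in electronic energy at ωB97M-V/def2-TZVP//B3LYP-D3(BJ)/def2-SVP in the gas phase. The geometry's own level has a reaction energy that comes to 12.8 kcal/mol between the minima at the two ends of the path, in electronic energy at B3LYP-D3(BJ)/def2-SVP in the gas phase. The free molecules show a reaction energy that comes to 6.4 kcal/mol between the separate, relaxed molecules of the two sides, in electronic energy at ωB97M-V/def2-TZVP//B3LYP-D3(BJ)/def2-SVP in the gas phase. The blind forecast of 5.0 kcal/mol for the reaction energy in electronic energy between the separate, relaxed molecules of the two sides at ωB97M-V/def2-TZVP//B3LYP-D3(BJ)/def2-SVP in the gas phase turned out 1.4 kcal/mol too low, which counts as a hit.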